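Ethyl member: `C=C/[CH:8]=[C:3](CC)\[CH:9]=[CH:7]/[CH3:5]>>C=C[CH2:8]/[C:3](CC)=[CH:9]\[CH:7]=[CH2:5]`. Dimethoxymethyl member: `C=C/[CH:8]=[C:3](C(OC)OC)\[CH:9]=[CH:7]/[CH3:5]>>C=C[CH2:8]/[C:3](C(OC)OC)=[CH:9]\[CH:7]=[CH2:5]`. The two reactions drawn here belong to one class: read from left to right, each is a [1,5]-sigmatropic hydrogen shift.

One swap separates the two drawings: C3 carries an ethyl group in the ethyl member and a dimethoxymethyl group, a carbon with one hydrogen and two methoxy groups, in the dimethoxymethyl member. Everything else is identical. Each reactant is an open chain of seven carbons with three double bonds. A vinyl group sits on C8, C3-C8 is a double bond, C9-C3 is single, C7-C9 is double, C5-C7 is single, and C5 is a methyl carbon that carries H5.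

In both reactions H5-C5 breaks and H5-C8 forms, so H5 ends up at the other end of the five-carbon stretch C5, C7, C9, C3, C8. Along that stretch, C5-C7 rises to a double bond, C7-C9 drops to a single bond, C9-C3 rises to a double bond and C3-C8 drops to a single bond.

The changed group is on C3. That atom is in neither bond to H5, but it is bonded directly to C8, the atom that receives H5, and it lies inside the stretch.

Each product is again an open chain with three double bonds. C5 is a methylene end, C3 keeps its group, and C8 is a saturated carbon with two hydrogens, lying between C3 and the untouched vinyl group.

The geometries come from the gas phase for both media; at 1.0 kcal/mol or less a gap counts as too close to call; for either member a barrier is the height above the reactant at its lowest located minimum; the barriers are given in electronic energy, all of them at B3LYP-D3(BJ)/def2-SVP.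

The barriers in the gas phase are 37.6 kcal/mol for the ethyl member and 37.8 kcal/mol for the dimethoxymethyl member; the gap, 0.2 kcal/mol, is too close to call.

In a conductor-like polarizable continuum model of acetonitrile the barrier is 37.9 kcal/mol for the ethyl member and 39.2 kcal/mol for the dimethoxymethyl member: the ethyl member has the lower barrier, by 1.3 kcal/mol.

The change from the gas phase to the conductor-like model of acetonitrile moves the ethyl member's barrier by +0.3 kcal/mol and the dimethoxymethyl member's by +1.4 kcal/mol; the gap, the dimethoxymethyl member's barrier less the ethyl member's, goes from +0.2 kcal/mol to +1.3 kcal/mol: a move of 1.1 kcal/mol.

Across 155 counted pairs of 114 reactions in this class, a barrier's move has a median size of 0.4 kcal/mol, a gap's move one of 0.2 kcal/mol, and eight of ten gaps move by no more than 0.6 kcal/mol; among the 61 pairs with a called gap in the gas phase the order is the same in the conductor-like model of acetonitrile for 56, the other way round for none and too close to call for 5; this pair is among those counted.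

Turning to a further pair of the class, the gap in the conductor-like model of acetonitrile is estimated as the gap in the gas phase, plus or minus 0.6 kcal/mol in eight cases of ten; against a gap's 0.2 kcal/mol, a barrier's own median move is 0.4 kcal/mol: twice as much or more; these numbers are on the change of medium alone, not on how true the continuum model is.

With 1.1 kcal/mol, the move of this pair's gap lies beyond the allowance of 0.6 kcal/mol; in the gas phase the two are too close to call; in the conductor-like model of acetonitrile the ethyl member has the lower barrier.

How often such an estimate holds was counted on some computed cases of the class; for further cases it may hold less often.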